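`CC(=O)[C@@]1(C)C[C@:6]2(C)[N:4]=[CH:2][C@H:8]1[N:1]=[N:5]2`

The bonds that have to go are C6-N5 and N1-C8, in the reaction as drawn: `CC(=O)[C@@]1(C)C[C@:6]2(C)[N:4]=[CH:2][C@H:8]1[N:1]=[N:5]2>>CC(=O)[C@@]1(C)C[C:6](C)=[N:4][CH:2]=[CH:8]1.[N:1]#[N:5]`. As drawn, from left to right, this step is a retro-Diels-Alder loss of dinitrogen from the bicyclic adduct of an azine and an alkene. The left side is one molecule, a bicycle with C6 and C8 as its bridgeheads. Three two-atom links join those bridgeheads: N1 and N5, double-bonded to each other; N4 and C2, double-bonded to each other; and a methylene carbon attached to C6 with a ring carbon attached to C8. The right side is two molecules: dinitrogen, made of N1 and N5, and a six-membered ring holding one nitrogen, N4. No new bond joins two atoms that were apart on the left. Instead, N5-N1 rises to a triple bond, C6-N4 rises to a double bond, C8-C2 rises to a double bond, and C2-N4 drops to a single bond. C2-N4 stands between the two double bonds of the new ring. C6 carries a methyl group and the methylene carbon; C8 and C2 each carry one hydrogen; the ring carbon attached to C8 carries a methyl group and an acetyl group. The comparison is of electronic energies in the gas phase; the geometries come from B3LYP-D3(BJ)/def2-SVP and stay the same at both levels; each reaction energy is taken between the separate, relaxed molecules of the two sides. The reaction energy of this step is -38.8 kcal/mol at M06-2X/def2-TZVP, -36.6 kcal/mol at ωB97M-V/def2-TZVP; the shift is +2.2 kcal/mol. In this class, with 538 steps counted, the same change of level shifts the reaction energy by +2.1 kcal/mol in the median, by +1.8 kcal/mol to +2.5 kcal/mol in eight of ten; this step is among those counted and lies inside that span. On a further step of the class, the reaction energy at ωB97M-V/def2-TZVP is estimated as the one at M06-2X/def2-TZVP plus 2.1 kcal/mol, allowing 0.4 kcal/mol (how far that span reaches from its median); that margin is on the change of level alone. Applied to this step, the rule turns -38.8 kcal/mol into -36.7 kcal/mol (plus 2.1 kcal/mol); at ωB97M-V/def2-TZVP the calculation gives -36.6 kcal/mol, 0.1 kcal/mol away, inside the margin.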